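The forecaster could see the structures, the bonds that change, the level and the medium. It could not see any number of the calculation. I start where it started, with the drawing.

Here is the step: `c1coc(-c2c[c:1]([O:10][CH2:7][CH:8]=[CH2:3])[cH:2][cH:4][cH:9]2)n1>>C1=C(c2ncco2)[CH:9]=[CH:4][C@@H:2]([CH2:3][CH:8]=[CH2:7])[C:1]1=[O:10]`. As drawn, from left to right, this step is a Claisen-type [3,3]-sigmatropic rearrangement of an allyl vinyl or allyl aryl ether, sulfide or amine.

I read the left side. A benzene ring carries two groups. O10 sits on ring carbon C1 and holds the allyl chain C7, C8, C3. The double bond of that chain is C8-C3. The oxazolyl group stands on the ring carbon meta to C1. C2 is a ring neighbour of C1 and bears one hydrogen.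

Now the right side. C2-C3 forms. O10-C7 breaks. C1-O10 rises to a double bond, so C1 is now a ketone carbon. C7-C8 rises to a double bond. C8-C3 drops to a single bond. In the ring, C2-C1 and C2-C4 each drop to a single bond. C4-C9 rises to a double bond. C2 ends up tetrahedral, with one hydrogen and the allyl chain on it. The product is a cyclohexadienone. That settles the bookkeeping, and I move on to the forecast.

The forecaster reasoned that the benzene ring would have to be disrupted. It judged this disruption to be the main cost of the step. It expected the oxazolyl group to act nearly as a spectator from its meta position. It thought that group might lower the barrier slightly. The forecaster expected the unsubstituted allyl group to add no extra stabilization. It inferred a figure for the barrier from that cost. It pictured a transition state with the carbon-oxygen bond stretched and the new carbon-carbon bond still long. It expected the breaking bond to be slightly the shorter of the two. It expected the saddle point to lie midway between reactant and product, in bonding and in geometry.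

I turn to the energy. Energies are given in electronic energy at ωB97M-V/def2-TZVP//B3LYP-D3(BJ)/def2-SVP in the gas phase and a barrier is counted from the reactant at its lowest located minimum, unless something else is named. How high is the climb? On the geometries optimised at B3LYP-D3(BJ)/def2-SVP, the saddle point's and those of the minima on both sides, the barrier in electronic energy above the reactant at its lowest located minimum in the gas phase comes to 34.6 kcal/mol at B3LYP-D3(BJ)/def2-SVP, 36.2 kcal/mol at B3LYP/6-31G(d), 32.8 kcal/mol at B3LYP-D3(BJ)/6-31G(d), 41.6 kcal/mol at M06-2X/6-31G(d) and 40.5 kcal/mol at ωB97M-V/def2-TZVP. The blind forecast of 34.0 kcal/mol for the barrier in electronic energy above the reactant at its lowest located minimum at ωB97M-V/def2-TZVP//B3LYP-D3(BJ)/def2-SVP in the gas phase turned out 6.5 kcal/mol too low. For the whole step I note a reaction energy of 9.5 kcal/mol between the reactant and the product, each at its lowest located minimum, in electronic energy at ωB97M-V/def2-TZVP//B3LYP-D3(BJ)/def2-SVP in the gas phase.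

Now the geometry. The path has a single stage. The saddle point has a single imaginary frequency of 388i cm-1. Its six ring atoms, O10, C1, C2, C3, C8 and C7, lie roughly as in the chair form of cyclohexane. I look at the mode itself. Of the stretching of the two forming and breaking bonds in the imaginary mode, C2-C3 makes up 51%. Of the stretching of the two forming and breaking bonds in the imaginary mode, O10-C7 makes up 49%.

I take the forming bond next. The finished bond comes to a C2-C3 distance of 1.57 Å at the product end of the path. The saddle point has a C2-C3 distance of 2.19 Å at the transition state. The forecast of 2.28 Å for C2-C3 turned out 0.09 Å too long, which counts as a hit.

I go on to the breaking bond. The path starts with an O10-C7 distance of 1.42 Å at the reactant end of the path. The saddle point has an O10-C7 distance of 2.12 Å at the transition state. The forecast of 2.18 Å for O10-C7 turned out 0.06 Å too long, which counts as a hit.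

Distances are settled, so I go to bonding. By bond order is meant the Wiberg bond order in the IAO basis, by charge the IAO charge, at B3LYP-D3(BJ)/def2-SVP. The two reacting bonds carry a C2-C3 bond order of 0.38 at the transition state and an O10-C7 bond order of 0.30. The chain and the oxygen side show a C1-O10 bond order of 1.44, a C7-C8 bond order of 1.51 and a C8-C3 bond order of 1.42. The ring shows a C2-C1 bond order of 1.17, a C2-C4 bond order of 1.25 and a C4-C9 bond order of 1.60.

I check two atoms of the breaking bond. For the oxygen I find -0.33 e on O10 at the reactant end of the path, and then -0.45 e on O10 at the transition state. For the carbon I find -0.04 e on C7 at the reactant end of the path, and then -0.15 e on C7 at the transition state.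

How far have the two reacting bonds come? C2-C3 has covered 40% of the way to its product bond order. O10-C7 has covered 69% of the way to its product bond order. Along the path C2-C3 lags behind O10-C7. On average the two forming and breaking bonds stand at 54% of their change in bond order at the transition state. The blind forecast that the transition state would be central holds: the saddle point is central.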